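`C/[N:9]=[C:6](\C(F)(F)F)[O:5][c:8]1ccc([N+](=O)[O-])cc1>>C[N:9]([C:6](C(F)(F)F)=[O:5])[c:8]1ccc([N+](=O)[O-])cc1`

`COCc1cc[c:8]([O:5]/[C:6](C(F)(F)F)=[N:9]/C)cc1>>COCc1cc[c:8]([N:9](C)[C:6](C(F)(F)F)=[O:5])cc1`

The two reactions shown share their class: either one, taken from left to right as drawn, is a Chapman rearrangement.

Note to self: one change separates the two drawings. The nitro member has a nitro group on the benzene ring at the spot where the methoxymethyl member has a methoxymethyl group. The atoms whose bonds change carry the same labels in both, so one account of the bonds covers the two reactions.

Left-hand side, both members: one molecule. Ring carbon C8 is bonded to O5, and O5 to C6. C6 bears a trifluoromethyl group and is double-bonded to N9, which bears a methyl group.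

Right-hand side, both members: one molecule again, an isomer of the left-hand one and an amide. N9 is bonded to three carbons: C8, C6 and its methyl carbon. O5 is the carbonyl oxygen on C6 and has no other bond.

Bond changes: C8-N9 is the new bond, and C8-O5 breaks. O5-C6 rises to a double bond, and C6-N9 drops to a single bond.

The changed group stands on no atom whose bonds change, and on no neighbour of one. It is further off. On each side of each reaction it is attached to the ring carbon para to C8, with two ring carbons between that position and C8 along either way round the ring.

Right-hand side less left-hand side, taken between the reactant and the product, each at its lowest located minimum: that is either member's reaction energy; at neither level is a structure relaxed again: reactants and products stand as optimised at B3LYP-D3(BJ)/def2-SVP; what is compared throughout is the electronic reaction energy in the gas phase; reaction energies are ranked with their signs, the more negative being the lower, and not ranked at 1.0 kcal/mol or less apart. At M06-2X/def2-TZVP the nitro member shows a reaction energy of -18.0 kcal/mol, the methoxymethyl member one of -19.9 kcal/mol, so that the methoxymethyl member lies 1.9 kcal/mol lower. The nitro member has a reaction energy of -19.8 kcal/mol at ωB97M-V/def2-TZVP, the methoxymethyl member one of -21.7 kcal/mol; the methoxymethyl member's reaction energy is the lower of the two, by 1.9 kcal/mol. On paper, the methoxymethyl member's reaction forwards and the nitro member's backwards add up to an exchange, whose energy is the methoxymethyl member's reaction energy less the nitro member's. The shifts from M06-2X/def2-TZVP to ωB97M-V/def2-TZVP are -1.8 kcal/mol (the nitro member) and -1.8 kcal/mol (the methoxymethyl member); the difference is -1.9 kcal/mol both times: unchanged to the tenth. For this class the count runs over 178 pairs, which draw on 132 reactions: a pair's difference changes by a median of 0.1 kcal/mol, against 1.2 kcal/mol for a reaction energy alone, both as sizes; in eight pairs out of ten the change is 0.4 kcal/mol or less; ranking is possible at M06-2X/def2-TZVP for 67 pairs: at ωB97M-V/def2-TZVP the ranking comes out the same in 57, opposite in none, too close to call in 10; the pairs counted for the class include this pair. On a further pair from this class, estimate the difference at ωB97M-V/def2-TZVP by the one at M06-2X/def2-TZVP; eight times out of ten the two lie within 0.4 kcal/mol; in 57 of the 67 ranked pairs the lower member stays the same; one reaction energy alone shifts by 1.2 kcal/mol in the median, at least double the 0.1 kcal/mol of a difference; the 0.4 kcal/mol reflects how the differences scatter, not how accurate either level is. The rule holds exactly here: the difference is the same to the tenth at both settings; at M06-2X/def2-TZVP as at ωB97M-V/def2-TZVP, the lower reaction energy belongs to the methoxymethyl member.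

How often such an estimate holds was counted on some computed cases of the class; for further cases it may hold less often.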